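Notes on one step: `C/[N+:7]([CH2-:1])=[CH:2]/C.Cl[C:8]#[CH:4]>>C[N:7]1[CH2:1][C:8](Cl)=[CH:4][C@H:2]1C`, where partner A is `[CH2-:1]/[N+:7](C)=[CH:2]\C`, which bears C1, C2 and N7, and partner B is `[CH:4]#[C:8]Cl`, which bears C4 and C8.

The forecaster's first thought on seeing the structures: partner A should be a strongly nucleophilic dipole with a high-lying occupied orbital, and partner B should be only a weak acceptor. It reasoned that donation from partner A into the empty orbital of partner B should carry the interaction. As drawn, from left to right, this step is a 1,3-dipolar cycloaddition of an azomethine ylide to an alkyne. Reading the drawing: C1 and C2 sit on either side of N7, C2 bears a methyl group and C8 bears the chlorine. C1-C8 and C2-C4 form, and `C[C@@H]1C=C(Cl)CN1C` has a ring of five atoms.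

The forecaster reasoned that the chlorine should lower the acceptor level slightly and help the barrier. It thought the methyl group on C2 would raise the donor level a little. The forecaster judged that the addition would be very easy even with weak activation of partner B, and it guessed a barrier above the separated molecules from that. For the lengths, the forecaster argued that C1 should be the more exposed and more carbanion-like end of partner A. It reasoned that C8 should be the more polarized site of partner B, so that C1-C8 should be the shorter of the two new bonds. It expected the methyl group on C2 to leave C2-C4 the longer one. The forecaster concluded that both distances would stay well above a formed single bond; it judged that the transition state would be early.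

Now the calculation: the level is ωB97M-V/def2-TZVP//B3LYP-D3(BJ)/def2-SVP in the gas phase, the energies are given in electronic energy and a barrier is counted from the separated molecules, unless something else is named. Starting from the pair already in contact, the calculation finds a barrier of 4.2 kcal/mol above the complex of the two partners, in electronic energy at ωB97M-V/def2-TZVP//B3LYP-D3(BJ)/def2-SVP in the gas phase. Now the other starting point. Level after level on the same structures (the saddle point and the minima on both sides, from B3LYP-D3(BJ)/def2-SVP), the barrier in electronic energy above the separated molecules in the gas phase reads 3.0 kcal/mol at B3LYP/6-31G(d), 2.1 kcal/mol at ωB97X-D/def2-TZVP and 0.6 kcal/mol at ωB97M-V/def2-TZVP. The blind forecast of 9.0 kcal/mol for the barrier in electronic energy above the separated molecules at ωB97M-V/def2-TZVP//B3LYP-D3(BJ)/def2-SVP in the gas phase came out 8.4 kcal/mol too high. For the two ends of the step, the computed value is a reaction energy that comes to -93.3 kcal/mol between the separate, relaxed molecules of the two sides, in electronic energy at ωB97M-V/def2-TZVP//B3LYP-D3(BJ)/def2-SVP in the gas phase.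

On to the geometry. The optimised saddle point has a C2-C4 distance of 2.68 Å at the transition state. The forecast of 2.38 Å for C2-C4 came out 0.30 Å too short. In the same structure the second new bond shows a C1-C8 distance of 2.51 Å. The forecast of 2.20 Å for C1-C8 came out 0.31 Å too short. These two bonds finish as a C2-C4 distance of 1.51 Å at the product end of the path and a C1-C8 distance of 1.50 Å.

On the cost of reaching the saddle-point geometry, the electronic distortion energy of partner A at B3LYP-D3(BJ)/def2-SVP in the gas phase, 3.7 kcal/mol, is smaller than that of partner B, 7.1 kcal/mol. Against that stands an electronic interaction energy of -12.6 kcal/mol between the two distorted partners at the transition state at B3LYP-D3(BJ)/def2-SVP in the gas phase. On the orbital side, the gap from the HOMO of partner A to the LUMO of partner B at B3LYP-D3(BJ)/def2-SVP, 5.0 eV, is smaller than the gap from the HOMO of partner B to the LUMO of partner A at B3LYP-D3(BJ)/def2-SVP, 7.7 eV.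

Next, electrons and bonds; charges are IAO charges and bond orders are Wiberg bond orders in the IAO basis, at B3LYP-D3(BJ)/def2-SVP. Partner A has given up 0.17 e of charge at the transition state, and partner B has taken up 0.17 e of charge at the transition state. The two new bonds have a bond order of 0.15 for C2-C4 at the transition state and a bond order of 0.19 for C1-C8. The bonds already present in the partners stand at a bond order of 1.36 for C2-N7, a bond order of 2.64 for C4-C8 and a bond order of 1.33 for C1-N7. In terms of progress, C2-C4 stands at 14% of its change in bond order, and C1-C8 stands at 17% of its change in bond order. On average the two forming bonds stand at 16% of their change in bond order. The saddle point also carries a synchronicity of 0.89 at the transition state. Along the path the bonds change in one stage. As to where the saddle point sits on that path, the blind forecast that the transition state would be early holds: this is an early transition state.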